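Question: how does the enol `C/[CH:2]=[CH:1]\O` add across the amidine `[H]/N=[CH:3]\[NH:8]O` to give `[H]/N=C\[C@H](C)[C@H](O)NO`, where on the path does the transition state lie, and how high is the barrier?

Start from the drawn structures. In the enol, C1 carries the hydroxyl group and C2 carries the methyl group, and a double bond joins the two carbons. In the second molecule, C3 stands between the imine nitrogen and N8, and N8 carries a hydroxyl group of its own. With labels the step is `C/[CH:2]=[CH:1]\O.[H]/N=[CH:3]\[NH:8]O>>[H]/N=[CH:3]\[C@H:2](C)[C@H:1](O)[NH:8]O`. In the product C2 is attached to C3, and C1 is attached to N8. The bonds C2-C3 and C1-N8 are new bonds. The bond N8-C3 is lost. The bond C1-C2 drops to a single bond. The enol carbons have thus been inserted between C3 and N8, and the reacting atoms C1, C2, C3 and N8 make up a ring of four atoms at the transition state.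

What would one expect from these structures alone? The forecaster reasoned that the hydroxyl group on C1 pushes electron density onto C2, so that C2 would be the attacking carbon. It reasoned that C3 would be the site under attack, since C3 lies between two nitrogen atoms. The forecaster pictured N8 as a fair leaving group, because the oxygen next to it should steady the negative charge. From this the forecaster concluded that C2-C3 would change before C1-N8. It thought that the carbon-carbon bond would be made before the carbon-nitrogen bond starts to close, so that the path would run in two stages behind a single transition state. The forecaster judged that the transition state would be central, since it thought the charge separation costly and the enol a ready attacker. The four-membered ring should make the climb costly, and the forecaster guessed a barrier on that ground.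

Now the calculation. Two conventions come before any number: the level is B3LYP-D3(BJ)/def2-SVP in the gas phase and the energies are given in electronic energy, unless something else is named; a barrier is counted from the complex of the two partners; and the bond orders are of Wiberg's kind, in the IAO basis.

Follow the path from the reactant end and look at the four-membered ring at the top of the profile: 44% into the stretch of the path in which the bonds change, the electronic energy at B3LYP-D3(BJ)/def2-SVP in the gas phase stands at 58.5 kcal/mol above the complex of the two partners; C2-C3 is 1.75 Å long (bond order 0.66), C1-N8 is 1.99 Å long (0.43), N8-C3 is 1.57 Å long (0.78). As to the location of the saddle point, the blind forecast that the transition state would be central holds: judged by how far the bond changes have come, the transition state is central.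

The height of this point is a 58.5 kcal/mol barrier in electronic energy above the complex of the two partners at B3LYP-D3(BJ)/def2-SVP in the gas phase. A single-point energy on the same geometry yields a 58.9 kcal/mol barrier in electronic energy above the complex of the two partners at ωB97M-V/def2-TZVP//B3LYP-D3(BJ)/def2-SVP in the gas phase. On the height, the blind forecast of 33.0 kcal/mol for the barrier in electronic energy above the complex of the two partners at B3LYP-D3(BJ)/def2-SVP in the gas phase was 25.5 kcal/mol too low.

Beyond the top, the thing to look at is the old link between C3 and N8 beside the two new links: 75% into the stretch of the path in which the bonds change, the electronic energy at B3LYP-D3(BJ)/def2-SVP in the gas phase stands at 34.9 kcal/mol above the complex of the two partners; C2-C3 is 1.54 Å long (bond order 0.94), C1-N8 is 1.57 Å long (0.86), N8-C3 is 1.97 Å long (0.26).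

Do the bonds change one after the other? For the carbon-carbon bond and the bond that is given up, along the path N8-C3 lags behind C2-C3. The blind forecast that C2-C3 would change before C1-N8 along the path has the numbers leaning in its favour: they put C2-C3 ahead, though not by enough on every measure for a firm call. Regarding the course of the path as a whole, the forecast that the path would run in two stages does not hold: along the path the bonds change in one stage.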